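What happens in `FC(F)(F)[C:4]#[N+:5][S-:3].CC(=O)[C:8]#[CH:1]>>CC(=O)[c:8]1[s:3][n:5][c:4](C(F)(F)F)[cH:1]1`, and how high is the barrier?

Two bonds have to be made, C4-C1 and S3-C8, and no bond has to be broken outright. Two more bonds change: C4-N5 and C1-C8 are each drawn as triple bonds on the left, and on the right each of them is a bond of the product's ring. Let us read the partners one at a time, so that these labels each find a place.

The sulfur-bearing partner is a chain of C4, N5 and S3, with the trifluoromethyl group on C4. N5 carries a formal positive charge, S3 carries a formal negative charge, and S3 is bonded to N5 alone. The two ends of the chain are C4 and S3, and those are the atoms that take on new partners. The other reactant is an alkyne with two ends of its own: C8 carries the acetyl group, and C1 carries a hydrogen.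

Now turn to these ends in the product as drawn. C4 bonds to C1, and S3 bonds to C8. Walk round the product and you meet S3, N5, C4, C1 and C8, then S3 again, so a five-membered ring has closed, an isothiazole. Every substituent stays where it was: the trifluoromethyl group on C4, the hydrogen on C1, the acetyl group on C8. S3 and N5 stay bonded to each other, and the product as drawn has no formal charges. C4-C1 and S3-C8 form in the same step, through one saddle point, and the height of that saddle point is what you asked about.

Energies are electronic, at B3LYP-D3(BJ)/def2-SVP; the barrier is counted from the complex of the two partners; each number in a solvent rests on single points at the gas-phase geometries and is set against the gas phase; 0.5 kcal/mol or less counts as about the same. The calculation gives this step a barrier of 7.8 kcal/mol in the gas phase. In the conductor-like model acetonitrile raises the barrier by 0.8 kcal/mol and toluene raises it by 0.5 kcal/mol: the second counts as about the same as in the gas phase. In SMD acetonitrile raises the barrier by 1.1 kcal/mol and toluene raises it by 0.9 kcal/mol. For each solvent the two continuum models, the conductor-like one and SMD, give barriers within 0.5 kcal/mol of each other. Charges are IAO charges. The labelled atoms are C4, N5 and S3 of the sulfur-bearing partner and C1 and C8 of the alkyne: C4-C1 and S3-C8 form between them, and C4-N5 and C1-C8, drawn as triple bonds in the reactants, are ring bonds in the product. Signs aside, the labelled atoms bear 0.18 e more charge at the transition state than at the reactant end of the path. Take 100 steps computed alike whose labelled atoms bear over 0.10 e more charge, signs aside, at the transition state: acetonitrile in the conductor-like model lowers the barrier in 62 of them, leaves it about the same in 21 and raises it in 17; this step is among the 17 with the higher barrier; in SMD acetonitrile raises this step's barrier.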